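Start with what sits on the reacting atoms in the drawing: `N#Cc1ccc([C:6]2([N+:7](=[O:8])[O-:3])CC[CH2:9]2)cc1>>N#Cc1ccc([C:6]2=[CH:9]CC2)cc1.[N:7](=[O:8])[OH:3]`. The step drawn here, read from left to right, is a five-centre loss of nitrous acid from a nitroalkane.

The reactant `N#Cc1ccc([C:6]2([N+:7](=[O:8])[O-:3])CC[CH2:9]2)cc1` is built on a four-membered carbon ring. C6 is a quaternary ring carbon. It bears the nitro group through N7 and a benzene ring with a cyano group in the para position, and its two ring neighbours are C9 and a methylene carbon. C6 carries no hydrogen. C9 is directly bonded to C6, and it is a ring methylene carbon with two hydrogens, one of them H9. Its other ring neighbour is a further methylene carbon. The hydrogen that reacts and the nitro group therefore stand on adjacent ring carbons. In the nitro group, N7 has a formal positive charge, a double bond to O8 and a single bond to O3. O3 has the formal negative charge, and the two formal charges cancel in the neutral molecule.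

Two bonds break in this step: C6-N7, which takes the nitro group off the ring, and H9-C9, which takes the hydrogen off the neighbouring carbon. One new bond forms, H9-O3, between that hydrogen and the charged oxygen. C9-C6 rises to a double bond, which gives the four-membered ring of `N#Cc1ccc([C:6]2=[CH:9]CC2)cc1` its alkene, with the aryl group on C6 and one hydrogen on C9. The second product, `[O:8]=[N:7][OH:3]`, has the former H9 on O3 and no formal charge on N7.

Harmonic frequencies, geometries and energies all come from B3LYP-D3(BJ)/def2-SVP; an ideal gas, 1 atm, 298.15 K; both barriers are heights above the reactant at its lowest located minimum; throughout this class one molecule passes through the saddle point. A Gibbs free energy of activation adds to the electronic barrier the changes in zero-point energy, thermal enthalpy and, times minus the temperature, entropy. This step's correction, -5.1 kcal/mol, is the barrier in free energy, 37.4 kcal/mol, less the electronic barrier, 42.5 kcal/mol. Taken alone the entropy term amounts to -0.3 kcal/mol; with one molecule, translation is kept and rotation nearly so, and what changes is vibration. -5.3 kcal/mol is the median correction over 94 of the class's steps, and -6.4 kcal/mol to -4.5 kcal/mol holds four in five of them; the step told here lies inside that range. An estimate for a further step of the class: its electronic barrier with 5.3 kcal/mol taken off, give or take 1.1 kcal/mol; at least four counted steps in five bear that out. Tried on this step: 42.5 kcal/mol with 5.3 kcal/mol taken off comes to 37.2 kcal/mol; the calculation gives 37.4 kcal/mol: 0.2 kcal/mol off, inside the margin.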